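`C[C@:9]12C[C@H](C(F)(F)F)[C@H:2]([CH:3]=[N:8]1)[N:1]=[N:6]2`

A: Begin with the drawing. C9 carries a methyl group, a ring methylene, the imine nitrogen N8 and the azo nitrogen N6. C2 carries a hydrogen, the imine carbon C3, the azo nitrogen N1 and the ring carbon that bears the trifluoromethyl group. Three two-atom bridges join C9 and C2: the azo unit, the imine unit and the saturated pair of carbons.

B: Give me the whole step.

A: Drawn in full, it is `C[C@:9]12C[C@H](C(F)(F)F)[C@H:2]([CH:3]=[N:8]1)[N:1]=[N:6]2>>C[C:9]1=[N:8][CH:3]=[CH:2][C@@H](C(F)(F)F)C1.[N:1]#[N:6]`. As drawn, from left to right, this step is a retro-Diels-Alder loss of dinitrogen from the bicyclic adduct of an azine and an alkene.

B: Which bonds have to change?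

A: C9-N6 and N1-C2 break, and N1 and N6 leave as dinitrogen. In the drawing, C9-N8 rises to a double bond and C2-C3 rises to a double bond. C3-N8 drops to a single bond, and N6-N1 rises to a triple bond.

B: What did the forecaster make of the two breaking bonds?

A: The forecaster reasoned that they were unequal partners. The forecaster pictured C9 as a quaternary centre with N8 beside it. It reasoned, probably mistakenly, that the lone pair of N8 could feed into C9 as C9-N6 lengthened; that lone pair lies in the plane of the imine, poorly aligned with the breaking bond.

B: And the other end?

A: The forecaster thought C2 would get only weak support through the polarised imine. The trifluoromethyl group on the neighbouring carbon should pull density away. The forecaster expected C9-N6 to stretch first and N1-C2 to follow in the same stage.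

B: What shape of path did that imply?

A: The forecaster expected a single transition state with no intermediate on the way. The forecaster reasoned that so exothermic a step would reach that point with the bonds only moderately stretched. The transition state should therefore lie early.

B: And its height?

A: The forecaster reasoned that two strong sigma bonds would be lost while the product conjugation would not yet be available at the transition state. The supposed help from C9 should offset some of that cost. The forecaster judged the barrier from this balance and gave one figure.

B: Now the calculation. What is being counted?

A: What follows is electronic energy at B3LYP-D3(BJ)/def2-SVP in the gas phase wherever nothing else is named, with each barrier counted from the minimum at the reactant end of the path. By bond order is meant the Wiberg bond order in the IAO basis, by charge the IAO charge.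

B: Where does the transition state lie?

A: The transition state comes at 26% of the stretch of the path in which the bonds change.

B: What do the two carbon-nitrogen bonds look like in that part of the path?

A: Look at the links from C9 and C2 to the azo nitrogens. 26% into the stretch of the path in which the bonds change, the electronic energy at B3LYP-D3(BJ)/def2-SVP in the gas phase stands at 6.7 kcal/mol above the minimum at the reactant end of the path; C9-N6 is 1.80 Å long (bond order 0.57), N1-C2 is 1.84 Å long (0.57). Turning to position along the path, the blind forecast that the transition state would be early holds: judged by how far the bond changes have come, the transition state is early.

B: How high is the climb?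

A: The calculation gives a barrier of 6.7 kcal/mol in electronic energy above the minimum at the reactant end of the path at B3LYP-D3(BJ)/def2-SVP in the gas phase. Beside it stands a barrier of 10.0 kcal/mol in electronic energy above the minimum at the reactant end of the path at ωB97M-V/def2-TZVP//B3LYP-D3(BJ)/def2-SVP in the gas phase. For the height, the blind forecast of 28.0 kcal/mol for the barrier in electronic energy above the minimum at the reactant end of the path at B3LYP-D3(BJ)/def2-SVP in the gas phase lies 21.3 kcal/mol over the calculated value.

B: Do C9-N6 and N1-C2 move one after the other?

A: C9-N6 is half changed at 34% of the stretch of the path in which the bonds change; N1-C2 is half changed at 33% of that stretch. At the transition state, N1-C2 and C9-N6 are about equally far along. On the sequence, the blind forecast that C9-N6 would change before N1-C2 along the path does not hold: along the path N1-C2 and C9-N6 change together.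

B: And the shape of the whole path?

A: The forecast that the path would run in one stage holds: the path runs in one stage.

B: Go further along the path. What is left of C9-N6 and N1-C2 at a later point?

A: Look again at the same pair of bonds. 75% into the stretch of the path in which the bonds change, the electronic energy at B3LYP-D3(BJ)/def2-SVP in the gas phase stands at 13.6 kcal/mol below the minimum at the reactant end of the path; C9-N6 is 2.29 Å long (bond order 0.10), N1-C2 is 2.32 Å long (0.11). The point at 75% of that stretch is not the path's end: its energy stands 21.9 kcal/mol above the minimum at the product end of the path. The full step carries a reaction energy in electronic energy between the minima at the two ends of the path at B3LYP-D3(BJ)/def2-SVP in the gas phase that comes to -35.5 kcal/mol.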